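Here is the step on the board: `C[C:7](=[CH2:5])[C:3](C=O)=[N+:8]=[N-:1]>>C[C:7]1=[C:3](C=O)[N:8]=[N:1][CH2:5]1`.

Let us start on the left. C3 carries the diazo unit, N8 and then N1, and it also carries an aldehyde group. Next to C3 stands C7, which bears a methyl group and is doubly bonded to the methylene end, C5. As drawn, N8 has the positive formal charge and N1 the negative one. So we have a chain of five atoms, C5, C7, C3, N8 and N1, with a carbon at one end and a nitrogen at the other. On the right those two ends are joined in a five-membered ring, the methyl group stays on C7, the aldehyde group stays on C3, and both nitrogens are formally neutral.

As drawn, from left to right, this step is a 1,5-electrocyclisation of a vinyldiazo compound to a 3H-pyrazole.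

One bond forms, C5-N1. C5-C7 and C3-N8 each drop to a single bond, and C7-C3 rises to a double bond.

What is open? How high is the saddle point on the way to that ring, and where does the product lie relative to the reactant? And how far do those two numbers differ from one level to another?

The saddle point and the minima on both sides are optimised at B3LYP-D3(BJ)/def2-SVP, and every other level we write up here is a single point on those geometries.

The setting, unless another is named: electronic energy, B3LYP-D3(BJ)/def2-SVP, the gas phase, with a barrier measured from the reactant at its lowest located minimum.

For the closure of C5-N1 the calculation gives a 26.2 kcal/mol barrier at B3LYP-D3(BJ)/def2-SVP in the gas phase, in electronic energy, above the reactant at its lowest located minimum. The product side of the board gets a reaction energy of -3.3 kcal/mol at B3LYP-D3(BJ)/def2-SVP in the gas phase, in electronic energy, between the reactant and the product, each at its lowest located minimum.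

Now we swap the basis set and leave the structures alone. On those geometries the new entry is a 26.3 kcal/mol barrier at B3LYP-D3(BJ)/def2-TZVP//B3LYP-D3(BJ)/def2-SVP in the gas phase, in electronic energy, above the reactant at its lowest located minimum. Beside it we write a reaction energy of -2.5 kcal/mol at B3LYP-D3(BJ)/def2-TZVP//B3LYP-D3(BJ)/def2-SVP in the gas phase, in electronic energy, between the reactant and the product, each at its lowest located minimum. From B3LYP-D3(BJ)/def2-SVP to B3LYP-D3(BJ)/def2-TZVP//B3LYP-D3(BJ)/def2-SVP the barrier, counted from the reactant at its lowest located minimum, moves by 0.1 kcal/mol: the two values count as about the same; both barriers are in electronic energy in the gas phase.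

Then we swap the basis set once more. In the next column stands a 24.4 kcal/mol barrier at B3LYP-D3(BJ)/6-31G(d)//B3LYP-D3(BJ)/def2-SVP in the gas phase, in electronic energy, above the reactant at its lowest located minimum, and under it goes a reaction energy of -6.6 kcal/mol at B3LYP-D3(BJ)/6-31G(d)//B3LYP-D3(BJ)/def2-SVP in the gas phase, in electronic energy, between the reactant and the product, each at its lowest located minimum. From B3LYP-D3(BJ)/def2-SVP to B3LYP-D3(BJ)/6-31G(d)//B3LYP-D3(BJ)/def2-SVP the barrier, counted from the reactant at its lowest located minimum, falls by 1.8 kcal/mol; both barriers are in electronic energy in the gas phase.

We stay with that basis set and strike the dispersion term from the level. This column holds a 24.8 kcal/mol barrier at B3LYP/6-31G(d)//B3LYP-D3(BJ)/def2-SVP in the gas phase, in electronic energy, above the reactant at its lowest located minimum. Its product entry is a reaction energy of -6.8 kcal/mol at B3LYP/6-31G(d)//B3LYP-D3(BJ)/def2-SVP in the gas phase, in electronic energy, between the reactant and the product, each at its lowest located minimum. From B3LYP-D3(BJ)/def2-SVP to B3LYP/6-31G(d)//B3LYP-D3(BJ)/def2-SVP the barrier, counted from the reactant at its lowest located minimum, falls by 1.4 kcal/mol; both barriers are in electronic energy in the gas phase.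

One more functional goes on the same basis set. Here the saddle point stands at a 28.4 kcal/mol barrier at M06-2X/6-31G(d)//B3LYP-D3(BJ)/def2-SVP in the gas phase, in electronic energy, above the reactant at its lowest located minimum. The last product entry is a reaction energy of -9.4 kcal/mol at M06-2X/6-31G(d)//B3LYP-D3(BJ)/def2-SVP in the gas phase, in electronic energy, between the reactant and the product, each at its lowest located minimum. From B3LYP-D3(BJ)/def2-SVP to M06-2X/6-31G(d)//B3LYP-D3(BJ)/def2-SVP the barrier, counted from the reactant at its lowest located minimum, rises by 2.2 kcal/mol; both barriers are in electronic energy in the gas phase. Outside that comparison, ωB97M-V/def2-TZVP, which benchmarks usually find more accurate, gives this step a reaction energy of -9.9 kcal/mol on the same geometries.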